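Bonds to make and break in `O=CC/[C:2]([CH2:4]C=O)=[O+:6]/[O-:8]>>O=CC/[C:2](=[CH:4]/C=O)[O:6][OH:8]`: H4-O8 has to form, H4-C4 has to break. As drawn, from left to right, this step is a 1,4-shift of a hydrogen from the syn alkyl group of a carbonyl oxide to its end oxygen. The reactant `O=CC[C:2]([CH2:4]C=O)=[O+:6][O-:8]` is a carbonyl oxide: C2 is double-bonded to O6, O6 carries the formal plus charge, and the end oxygen O8 carries the formal minus charge. C2 has two carbon arms, each a methylene group ending in a formyl group. One of those methylene carbons is C4, with H4 as one of its two hydrogens. C4-C2 rises to a double bond, and C2-O6 drops to a single bond. The product `O=C/[CH:4]=[C:2](/CC=O)[O:6][OH:8]` is a vinyl hydroperoxide: O8 now bears the former H4, C4 bears one hydrogen and its formyl group, and the formal charges are gone. Counted from the reactant at its lowest located minimum: electronic energies, gas phase, geometries from B3LYP-D3(BJ)/def2-SVP throughout. This step's barrier reads 14.6 kcal/mol at B3LYP-D3(BJ)/def2-SVP and 16.1 kcal/mol at ωB97M-V/def2-TZVP, a move by +1.5 kcal/mol. Over 52 steps of the class, computed alike, that change has a median of +0.1 kcal/mol; its middle eight tenths run from -0.9 kcal/mol to +0.8 kcal/mol: this step lies over the upper end of that span. In the median the class hardly moves, by +0.1 kcal/mol: what matters is the allowance; take the barrier at B3LYP-D3(BJ)/def2-SVP of a next step computed alike and add the median of its class; the barrier at ωB97M-V/def2-TZVP should lie within 1.0 kcal/mol of that: of the steps counted, eight of ten or more bear that out. With nothing added this step's barriers at B3LYP-D3(BJ)/def2-SVP and at ωB97M-V/def2-TZVP lie 1.5 kcal/mol apart; the sum with the median, 14.7 kcal/mol, is 1.4 kcal/mol off, outside the allowance. This step is one of the 52 steps counted.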